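The 2-chlorophenyl member: `C[C:5]1=[CH:7][CH2:10][S:6](=O)(=O)[CH2:2][CH:8]=[C:9]1c1ccccc1Cl>>C/[C:5]([CH:7]=[CH2:10])=[C:9](\c1ccccc1Cl)[CH:8]=[CH2:2].O=[S:6]=O`. The difluoromethyl member: `C[C:5]1=[CH:7][CH2:10][S:6](=O)(=O)[CH2:2][CH:8]=[C:9]1C(F)F>>C/[C:5]([CH:7]=[CH2:10])=[C:9](\C(F)F)[CH:8]=[CH2:2].O=[S:6]=O`. The two reactions shown share their class: either one, taken from left to right as drawn, is a cheletropic loss of sulfur dioxide from a 2,7-dihydrothiepine 1,1-dioxide to a hexa-1,3,5-triene whose middle double bond is cis along the chain.

In both reactions the left-hand side is one molecule with one seven-membered ring, built from six carbon atoms and one sulfur atom that carries two oxygen atoms. In ring order the atoms are C5, C7, C10, S6, C2, C8 and C9, and a methyl group stands on C5. The right-hand side is two molecules in each case: sulfur dioxide, which holds S6 and its two oxygen atoms, and an open-chain triene with the carbon chain C10, C7, C5, C9, C8, C2. Gone from the right-hand side are C10-S6 and C2-S6, the two bonds that join sulfur to carbon. The right-hand side has double bonds at C10-C7, C5-C9 and C8-C2, where the left-hand side has single bonds; C7-C5 and C9-C8, double on the left-hand side, are single on the right-hand side. The one group that is changed stands on C9 on both sides: a 2-chlorophenyl group in the 2-chlorophenyl member, a difluoromethyl group in the difluoromethyl member. C9 is itself an atom whose bonds change, as an end of both C5-C9 and C9-C8. It has no bond to S6; C8 stands between C9 and C2. In the 2-chlorophenyl group the chlorine atom stands on the phenyl carbon next to the one bonded to C9; in the difluoromethyl group both fluorine atoms stand on the carbon bonded to C9.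

Lower means more negative or less positive, and a lower member is named only where the two differ by more than 1.0 kcal/mol; at neither level is a structure relaxed again: reactants and products stand as optimised at B3LYP-D3(BJ)/def2-SVP; one definition serves both members: right-hand side less left-hand side, taken between the separate, relaxed molecules of the two sides; the four reaction energies are electronic energies, computed for the gas phase. The reaction energies at M06-2X/def2-TZVP are 23.2 kcal/mol (the 2-chlorophenyl member) and 25.8 kcal/mol (the difluoromethyl member), so that the 2-chlorophenyl member lies 2.6 kcal/mol lower. Taken at ωB97M-V/def2-TZVP, the reaction energy is 23.3 kcal/mol in the 2-chlorophenyl member's case and 26.3 kcal/mol in the difluoromethyl member's; the two differ by 3.0 kcal/mol, with the 2-chlorophenyl member the lower. The difference, the difluoromethyl member's reaction energy less the 2-chlorophenyl member's, is itself a reaction energy: that of a formal exchange, the difluoromethyl member's reaction run forwards and the 2-chlorophenyl member's run backwards. The 2-chlorophenyl member's reaction energy shifts by +0.1 kcal/mol between M06-2X/def2-TZVP and ωB97M-V/def2-TZVP; the difluoromethyl member's shifts by +0.5 kcal/mol; the difference reads +2.6 kcal/mol at M06-2X/def2-TZVP and +3.0 kcal/mol at ωB97M-V/def2-TZVP and so changes by 0.4 kcal/mol. The count for this class covers 128 pairs built from 92 reactions: the median sizes are 0.1 kcal/mol for the shift of a reaction energy and 0.2 kcal/mol for the change of a difference; in eight pairs out of ten the change stays at 0.4 kcal/mol or less; a lower member is named at M06-2X/def2-TZVP in 71 pairs; at ωB97M-V/def2-TZVP that member stays lower in 67, gives way in none, and the call is too close in 4; that count includes this pair. For one more pair from the class, estimate the difference at ωB97M-V/def2-TZVP by the one at M06-2X/def2-TZVP; eight times out of ten the two lie within 0.4 kcal/mol; the lower member stays the lower in 67 of 71 pairs that can be ranked; for a single reaction energy the median shift, 0.1 kcal/mol, is not above the 0.2 kcal/mol by which a difference changes; the counts compare one setting with the other and give no verdict on either level. This pair's own difference changes by 0.4 kcal/mol between the two settings, within the rule's 0.4 kcal/mol; and the 2-chlorophenyl member keeps the lower reaction energy from M06-2X/def2-TZVP to ωB97M-V/def2-TZVP.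

How often such an estimate holds was counted on some computed cases of the class; for further cases it may hold less often.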